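Which bonds change in `C[C@H]1[C@H](C=O)[C@@H:2]2[CH:6]=[N:7][C@@:3]1(C)[N:5]=[N:9]2>>C[C@H]1[C@H](C=O)[CH:2]=[CH:6][N:7]=[C:3]1C.[N:9]#[N:5]`, and what barrier does that step have? As drawn, from left to right, this step is a retro-Diels-Alder loss of dinitrogen from the bicyclic adduct of an azine and an alkene. Two bonds have to break, C3-N5 and N9-C2, and every other change lies in bonds already present. The bicyclic reactant has C2 and C3 as bridgeheads, joined by three bridges of two atoms each: the azo bridge N5-N9, the imine bridge C6-N7 and a bridge of two saturated carbons. C2 and C6 each bear a hydrogen, and C3 bears a methyl group. In the carbon bridge, the atom bonded to C2 bears a formyl group and the atom bonded to C3 bears a methyl group. N5-N9 rises to a triple bond, and these two nitrogens depart as dinitrogen. C6-N7 drops to a single bond, while C2-C6 and C3-N7 each rise to a double bond. The organic product is a single six-membered ring with N7 as its only nitrogen, in which C3 is now an imine carbon bearing its methyl group and C2 is an alkene carbon bearing its hydrogen. On geometries from B3LYP-D3(BJ)/def2-SVP throughout: electronic energies in the gas phase, with barriers from the reactant at its lowest located minimum. At B3LYP/def2-SVP this step's barrier is 6.2 kcal/mol, at B3LYP-D3(BJ)/def2-SVP 6.7 kcal/mol: a move by +0.5 kcal/mol. For that change the class's median is +0.3 kcal/mol over 376 steps computed alike; eight of ten lie between +0.1 kcal/mol and +0.6 kcal/mol; this step lies inside that span. In the median the class hardly moves, by +0.3 kcal/mol: what matters is the allowance; for a next step of this class computed alike, add the class's median to its barrier at B3LYP/def2-SVP and allow 0.3 kcal/mol either way for the barrier at B3LYP-D3(BJ)/def2-SVP: the sum lay that near in eight of ten or more of the steps counted. With nothing added this step's barrier at B3LYP/def2-SVP lies 0.5 kcal/mol from the one at B3LYP-D3(BJ)/def2-SVP; the class's median brings it to 6.5 kcal/mol, which is 0.2 kcal/mol off: within the allowance. The 376 steps counted include this step.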